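Read as drawn, `CCC/C(C)=[C:1]1/[CH2:2][C:3](=O)[O:5]1>>CCCC(C)=[C:1]=[O:5].O=[C:3]=[CH2:2]` carries a methyl group and a propyl group on the alkene carbon next to C1, two hydrogens on C2, and a carbonyl oxygen on C3. As drawn, from left to right, this step is a [2+2] cycloreversion of a 4-alkylidene beta-lactone to two ketenes. The reactant `CCC/C(C)=[C:1]1/[CH2:2][C:3](=O)[O:5]1` holds a ring of four atoms, in which C1 is an alkene carbon, C2 a methylene group and C3 a carbonyl carbon, while O5 is the ester oxygen of C3 and is bonded on its other side to C1. Two bonds break, C2-C1 and C3-O5, and these are opposite edges of the ring. O5 leaves C3 and stays on C1, where O5-C1 rises to a double bond. C2 leaves C1 and stays on C3, where C2-C3 rises to a double bond. One product, `CCCC(C)=[C:1]=[O:5]`, is a ketene with C1 as its central carbon and the methyl and propyl groups on its terminal carbon. The other, `[CH2:2]=[C:3]=O`, is the parent ketene, with C2 as its methylene end and C3 as its central carbon. The level is B3LYP-D3(BJ)/def2-SVP throughout, and the kind of energy is electronic; no structure was relaxed in a solvent model: each such model acts on the gas-phase geometries as they are; as its zero a barrier has the reactant at its lowest located minimum. The barrier of this step is 52.1 kcal/mol in the gas phase, 47.1 kcal/mol in a conductor-like polarizable continuum model of acetonitrile, a shift of -5.0 kcal/mol with the change of medium. With 55 steps of this class counted, the shifts centre on a median of -4.7 kcal/mol, with eight of ten inside -7.1 kcal/mol to -2.9 kcal/mol; this step is one of the counted; it lies within that span. Turning to a further step of this class, the barrier in the conductor-like model of acetonitrile is estimated as the one in the gas phase less 4.7 kcal/mol; the margin on that is 2.4 kcal/mol, the farthest that the span runs from its median; the margin speaks of the shift alone and leaves open whether the continuum model is right; with 2.4 kcal/mol of margin on 4.7 kcal/mol, eight cases of ten share the sign of the shift, while its size runs from -7.1 kcal/mol to -2.9 kcal/mol. Taking this step as the case, 52.1 kcal/mol less 4.7 kcal/mol is 47.4 kcal/mol; the barrier computed in the conductor-like model of acetonitrile is 47.1 kcal/mol, a distance of 0.3 kcal/mol, inside the margin; the barrier in the gas phase, left as it is, lies 5.0 kcal/mol from the value computed in the conductor-like model of acetonitrile.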